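The bonds at issue lie in this step: `[Rh+2:3]<-1<-2<-3<-4(<-[c]5([c-]1(C)[c]2(C)[c]3([c]45C)C)C)([O:5]C(=[O:6])C)<-[n:1]1c(-c2ccnc[cH:4]2)cc(c(c1OC)C#N)-c1c(Cl)cc(cc1)Cl>>[Rh+2:3]<-1<-2<-3<-4<-5(<-[c]6(C)[c]4(C)[c]3([c]2([c-]16C)C)C)(<-[O:5]=C([OH:6])C)[c:4]1c(-c2cc(c(c([n:1]52)OC)C#N)-c2ccc(cc2Cl)Cl)ccnc1`. In the drawing Rh3-C4 and H4-O6 form while C4-H4 breaks. The step is a carbon-hydrogen cleavage at rhodium in which a bound carboxylate takes the hydrogen. The ligands of Rh3 at the start include pentamethylcyclopentadienyl and acetate; N1 of a pyridine ring completes the set, and O6 of the acetate stays free. That ring carries a methoxy group, a cyano group and a dichlorophenyl group, and on the other carbon beside N1 a further pyridine ring that holds C4. The hydrogen passes from C4 to O6 inside a ring through Rh3, O5 and the acetate carbon. The neural network potential OrbMol v2 gave both energies and geometries. It is not drawn, but at the start C4 is in contact with Rh3.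

The forecaster saw a note on the starting form, the drawing and the kind of step, and no number. It reasoned that the cationic, electron-poor metal had O6 ready as an internal base and that, with C4 already touching Rh3, much of the approach cost had been paid, which pointed to a concerted proton shuttle with a modest barrier. It judged the electron-poor pyridyl ring helpful, its C4-H4 bond being fairly acidic and the carbon-metal bond formed there strong. Against this it weighed the methoxy group beside N1 and the crowded cyano and dichlorophenyl substituents, which it took to weaken the nitrogen's hold and press on the pentamethylcyclopentadienyl ring (in part mistakenly, as of these only the methoxy group is near enough to press on it), along with the strain of bringing the aromatic rings into line in the new metallacycle. For the final form it pictured acetic acid held through O5 as a neutral carbonyl donor, and it thought the lost ion-pair-like hold of acetate roughly cancelled the gain from the metal-carbon bond, leaving the step about thermoneutral, slightly uphill. At the top of the barrier it looked for a late stage in metal-carbon bonding, with the bond from Rh3 to C4 almost formed and C4-H4 well stretched.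

OrbMol v2 approximates ωB97M-V/def2-TZVPD, and a small network taught at this level on like steps corrected its electronic energies. The whole is a singly charged cation, computed without a counterion. Gas-phase electronic energy is meant, measured from the starting form. The calculation shows a barrier that comes to 7.6 kcal/mol and 14.8 kcal/mol for the reverse step. The barrier rests on one initial conformer. The barrier starts from the form with a free carboxylate arm, not from the chelate. For the barrier the forecast came to 13.0 kcal/mol, 5.4 kcal/mol too high. Counted from the start, the final form is 7.2 kcal/mol lower. The guess for the end minus the start, 2.0 kcal/mol, came out 9.2 kcal/mol too high. The electronic energies contain no zero-point energy, and a hydrogen moves in this step. At the top of the barrier Rh3-C4 is 2.22 Å; it is 2.62 Å in the starting form and 2.04 Å in the final form. On Rh3-C4 at the saddle the forecaster said 2.20 Å, which is 0.02 Å too short. C4-H4 passes from 1.09 Å in the starting form to 1.33 Å at the top of the barrier. The guess for C4-H4 at the saddle point, 1.36 Å, ended up 0.03 Å too long. H4-O6 is 1.32 Å at the top of the barrier and 0.98 Å in the final form. At the top of the barrier the angle C4-H4-O6 comes to 166°. Rh3-O5 goes from 2.05 Å in the starting form to 2.11 Å at the top of the barrier and to 2.18 Å in the final form. In the starting form Rh3-N1 is 2.14 Å, at the top of the barrier 2.13 Å, in the final form 2.12 Å. At the top of the barrier the angle N1-Rh3-C4 is 76°, in the final form 78°. The angle O5-Rh3-C4 is 101° at the top of the barrier.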